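`C[CH:3]=[O:4].C=[C:2](C)[CH:8]=O`

I begin with the bonds, by their labels. In channel 1, C2-C3 forms, C8-O4 forms and C2-C8 breaks. In the drawn structures C3-O4 drops to a single bond. In channel 2, C8-H3 forms, C2-C3 forms, C3-H3 breaks and C2-C8 breaks.

Now the molecules. I have `C[CH:3]=[O:4]` and `C=[C:2](C)[CH:8]=O`. C3 is the carbonyl carbon of the small aldehyde. It bears O4, a methyl group and a hydrogen. C2 is the substituted alkene carbon of the other reactant. It bears a methyl group and the formyl carbon C8.

What do the two channels share? In both, the formyl carbon C8 is cut from C2, and C2 takes C3 as its new carbon neighbour. I commit to that.

Where is the fork? It lies in what C8 bonds to. In channel 1 it is O4, the oxygen on C3. The product is one molecule, the formate ester `C=[C:2](C)[C@@H:3](C)[O:4][CH:8]=O`. In channel 2 it is H3, the hydrogen on C3. The labels for that channel read `C[CH:3]=O` for the small aldehyde. The products are two molecules, `C=[C:2](C)[C:3](C)=O` and `O=[CH2:8]`. The carbonyl group on C3 is drawn double on both sides there.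

In each channel the reacting atoms form a ring of four atoms at the transition state. For channel 1 the ring is C2, C3, O4, C8. For channel 2 it is C2, C3, H3, C8. One corner differs: oxygen or hydrogen.

My questions. How long are the changing bonds at each saddle point? How far has each bond changed there? How high is each barrier?

I take channel 1. Its geometry has C2-C3 at 1.97 Å and C8-O4 at 1.71 Å and C2-C8 at 1.83 Å at the transition state of channel 1. Before any share of change I fix the meaning: the bond orders are of Wiberg's kind, in the IAO basis, at B3LYP-D3(BJ)/def2-SVP on the data set's geometries. On the two forming bonds: C2-C3 stands at 45% of its change in bond order at the transition state of channel 1, and C8-O4 stands at 46% of its change in bond order. On the breaking bond: C2-C8 stands at 47% of its change in bond order. Side by side: C2-C3, C8-O4 and C2-C8 are about equally far along at the transition state of channel 1.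

I turn to channel 2. The optimised saddle point has C8-H3 at 1.29 Å and C2-C3 at 1.97 Å and C3-H3 at 1.38 Å and C2-C8 at 1.85 Å at the transition state of channel 2. On the hydrogen corner: C8-H3 stands at 53% of its change in bond order, and C3-H3 stands at 59% of its change in bond order. On the carbon corners: C2-C3 stands at 41% of its change in bond order, and C2-C8 stands at 50% of its change in bond order. I leave these four numbers as they stand.

Where does each saddle point sit between its two sides? By the computed bond orders, the transition state is central in both channels.

Now I need energies, and a convention comes with them. For all that follows, barriers are counted from the separate reactants, each as the data set optimised it on its own; unless something else is named they are given in electronic energy, in the gas phase, at B3LYP-D3/TZVP. The energies are the RGD1 data set's own, at B3LYP-D3/TZVP; the set assigned each saddle point to its reaction with a trained classifier and reports no path followed from any of them at a DFT level; bond orders and charges are ours, at B3LYP-D3(BJ)/def2-SVP on the data set's geometries.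

What does each product side come to? In the calculation, the reaction energy in electronic energy at B3LYP-D3/TZVP in the gas phase (between the molecules of the two sides, each as the data set optimised it on its own) on channel 2, 4.7 kcal/mol, is higher than that on channel 1, -18.4 kcal/mol.

Now the barriers from the common zero. The computed result: going from channel 1 to channel 2 raises the barrier in electronic energy at B3LYP-D3/TZVP in the gas phase (above the separate reactants, each as the data set optimised it on its own) by 8.9 kcal/mol, from 61.9 kcal/mol to 70.8 kcal/mol. The verdict on the fork: channel 1 has the lower barrier of the two channels told here.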